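`N#C[C:9]1=[C:4](C#N)[C@@:10]2(c3c(F)c(F)c(F)c(F)c3F)[CH:2]=[CH:7][C@@H:6]1[CH2:11][CH2:8]2`

Note to self: read the drawing properly, then follow the path. C10 is a bridgehead carbon and carries the pentafluorophenyl group. C6 is the other bridgehead and carries a hydrogen. Next to C10 sits C4, next to C6 sits C9, and each of those two carries a cyano group; C4-C9 is drawn as a double bond. A second bridge between C10 and C6 runs through C2 and C7, two ring carbons with one hydrogen each, joined by the other drawn double bond, C7-C2. The third bridge is the saturated one: C8 on C10, C11 on C6, both methylene carbons, linked to each other by a single bond.

The step as drawn: `N#C[C:9]1=[C:4](C#N)[C@@:10]2(c3c(F)c(F)c(F)c(F)c3F)[CH:2]=[CH:7][C@@H:6]1[CH2:11][CH2:8]2>>N#C[c:9]1[c:4](C#N)[c:10](-c2c(F)c(F)c(F)c(F)c2F)[cH:2][cH:7][cH:6]1.[CH2:11]=[CH2:8]`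

As drawn, from left to right, this step is a retro-Diels-Alder loss of an alkene from a bicyclooctadiene to an arene.

Reading across the arrow, C10-C8 and C6-C11 break, two bonds in all, and C11-C8 rises to a double bond, so the saturated bridge leaves as the alkene. C10 loses its link to C8 and C6 its link to C11, while C10 stays bonded to C4 and C2, and C6 stays bonded to C9 and C7. Those atoms, C10, C4, C9, C6, C7 and C2, make up the arene on the right of the arrow. The pentafluorophenyl group stays on C10, the cyano groups stay on C4 and C9, and the hydrogen stays on C6.

Conventions for everything below: barriers are counted from the minimum at the reactant end of the path; unless something else is named they are given in electronic energy, in the gas phase, at B3LYP-D3(BJ)/def2-SVP. Also, bond orders are Wiberg bond orders in the IAO basis. The path runs in one stage.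

The two bonds to watch are C10-C8 and C6-C11, the ties between the saturated bridge and the two bridgeheads. 4% into the stretch of the path in which the bonds change, the electronic energy at B3LYP-D3(BJ)/def2-SVP in the gas phase stands at 8.0 kcal/mol above the minimum at the reactant end of the path; C10-C8 is 1.81 Å long (bond order 0.83), C6-C11 is 1.60 Å long (0.92).

Where does the transition state lie? The transition state comes at 45% of the stretch of the path in which the bonds change. Judged by how far the bond changes have come, the transition state is central.

How high is that saddle point? The climb comes out as a barrier of 26.4 kcal/mol in electronic energy above the minimum at the reactant end of the path at B3LYP-D3(BJ)/def2-SVP in the gas phase. Right beside it stands a barrier of 33.4 kcal/mol in electronic energy above the minimum at the reactant end of the path at ωB97M-V/def2-TZVP//B3LYP-D3(BJ)/def2-SVP in the gas phase.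

Now look again at C10-C8 and C6-C11, on the far side of the saddle point. 97% into the stretch of the path in which the bonds change, the electronic energy at B3LYP-D3(BJ)/def2-SVP in the gas phase stands at 7.2 kcal/mol above the minimum at the reactant end of the path; C10-C8 is 2.67 Å long (bond order 0.05), C6-C11 is 2.57 Å long (0.06).

At 97% of that stretch the path is not yet at its end: the energy there lies 15.5 kcal/mol above the minimum at the product end of the path. The step as a whole carries a reaction energy in electronic energy between the minima at the two ends of the path at B3LYP-D3(BJ)/def2-SVP in the gas phase that comes to -8.3 kcal/mol.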